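How does the open chain in `CO[C:7](=[CH2:5])[N-:4][N+:8]#[C:3]C>>CO[C:7]1=[N:4][N:8]=[C:3](C)[CH2:5]1` close to a ring, and what does that cost?

Start with what sits on the atoms involved. C5 is a methylene end, double-bonded to C7. C7 carries the methoxy group and is joined to N4, which bears the formal negative charge. N8 bears the formal positive charge and is triple-bonded to C3, and C3 carries the methyl group.

As drawn, from left to right, this step is a 1,5-electrocyclisation of an N-vinyl nitrile imine.

The product as drawn holds a five-membered ring of three carbons and two nitrogens. The one bond drawn as forming is C3-C5. In the drawing, C7-C5 drops to a single bond and N4-C7 rises to a double bond, while C3-N8 is drawn triple on the left and double on the right.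

So what does the structure at the top of the climb look like? How close have the two carbon ends come, how far has the new bond grown, and does charge shift on those two carbons?

The charges are IAO charges and the bond orders are of Wiberg's kind, in the IAO basis, at B3LYP-D3(BJ)/def2-SVP. The optimised structure shows a C3-C5 distance of 2.49 Å at the transition state, set beside a C3-C5 distance of 1.51 Å at the product end of the path. The new bond carries a bond order of 0.30 for C3-C5 at the transition state, and C3-C5 has made 24% of its change in bond order. Along the carbon end of the chain, the calculation has a bond order of 1.47 for C7-C5 and a bond order of 1.27 for N4-C7. The nitrogen end carries a bond order of 1.32 for N4-N8 and a bond order of 2.10 for C3-N8.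

Now the charges. Next to C5 with a charge of -0.45 e at the reactant end of the path stands C5 with a charge of -0.44 e at the transition state. Next to C3 with a charge of 0.02 e at the reactant end of the path stands C3 with a charge of 0.08 e at the transition state.

Where on the path does this structure lie? The saddle point is early, and the path has a single stage.

How high is the climb, and where does the step end? For the energies, what follows is electronic energy with zero-point energy at ωB97M-V/def2-TZVP on geometries from B3LYP-D3(BJ)/def2-SVP in the gas phase wherever nothing else is named, with each barrier counted from the minimum at the reactant end of the path. The calculation finds an 11.3 kcal/mol barrier in electronic energy with zero-point energy above the minimum at the reactant end of the path at ωB97M-V/def2-TZVP//B3LYP-D3(BJ)/def2-SVP in the gas phase. The step closes with a reaction energy of -53.8 kcal/mol in electronic energy with zero-point energy between the minima at the two ends of the path at ωB97M-V/def2-TZVP//B3LYP-D3(BJ)/def2-SVP in the gas phase.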